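`N#Cc1ccc(-c2ccc[c:5](-[c:4]3[n:2][o:8][c:7](=O)[o:1]3)c2)cc1`

A: Start with what is drawn. C5 is an aryl carbon, and its ring carries a second aryl ring, with a cyano group on it, in the meta position. On C5 sits C4, a member of a five-membered ring made of C4, N2, O8, C7 and O1. C4 is bonded to C5, N2 and O1. C7 is bonded to O8 and O1, and it carries a carbonyl oxygen as well. N2 is bonded to O8.

B: And the step as drawn?

A: Here it is: `N#Cc1ccc(-c2ccc[c:5](-[c:4]3[n:2][o:8][c:7](=O)[o:1]3)c2)cc1>>N#Cc1ccc(-c2ccc[c:5]([N:2]=[C:4]=[O:1])c2)cc1.O=[C:7]=[O:8]`

B: What is it, then, and which bonds change?

A: As drawn, from left to right, this step is a loss of carbon dioxide from a dioxazolone to an isocyanate (the Lossen type). One bond forms, C5-N2. Three break: C5-C4, N2-O8 and C7-O1. The aryl group moves from C4 to N2, so N2, C4 and O1 end as a chain on C5. C7 leaves with O8 and its carbonyl oxygen. The cyano group carries no label and stays as drawn.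

B: That leaves the questions on the barrier. How high is the saddle point? From where is it counted? What do other levels make of the same geometries, and what does a continuum solvent do?

A: What follows is electronic energy at ωB97M-V/def2-TZVP on geometries from B3LYP-D3(BJ)/def2-SVP in the gas phase wherever nothing else is named, with each barrier counted from the reactant at its lowest located minimum. For this saddle point the calculation finds a barrier of 45.0 kcal/mol in electronic energy above the reactant at its lowest located minimum at ωB97M-V/def2-TZVP//B3LYP-D3(BJ)/def2-SVP in the gas phase.

B: What about the minimum at the reactant end of the path, as a starting point of its own?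

A: Counted from there, the path has a barrier of 45.0 kcal/mol in electronic energy above the minimum at the reactant end of the path at ωB97M-V/def2-TZVP//B3LYP-D3(BJ)/def2-SVP in the gas phase.

B: Now keep the geometries and vary the level. What comes out?

A: The barrier in electronic energy above the reactant at its lowest located minimum in the gas phase, always with the saddle point and the minima on both sides as optimised at B3LYP-D3(BJ)/def2-SVP, comes to 42.3 kcal/mol at B3LYP-D3(BJ)/def2-SVP, 41.6 kcal/mol at B3LYP/6-31G(d), 52.8 kcal/mol at M06-2X/6-31G(d), 49.7 kcal/mol at M06-2X/def2-TZVP and 45.0 kcal/mol at ωB97M-V/def2-TZVP.

B: And each shift against the level of the geometry itself?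

A: Going from B3LYP-D3(BJ)/def2-SVP to B3LYP/6-31G(d)//B3LYP-D3(BJ)/def2-SVP, in electronic energy in the gas phase, moves the barrier, counted from the reactant at its lowest located minimum, by 0.8 kcal/mol, which counts as about the same. Next, going from B3LYP-D3(BJ)/def2-SVP to M06-2X/6-31G(d)//B3LYP-D3(BJ)/def2-SVP, in electronic energy in the gas phase, raises the barrier, counted from the reactant at its lowest located minimum, by 10.4 kcal/mol. Then, going from B3LYP-D3(BJ)/def2-SVP to M06-2X/def2-TZVP//B3LYP-D3(BJ)/def2-SVP, in electronic energy in the gas phase, raises the barrier, counted from the reactant at its lowest located minimum, by 7.4 kcal/mol.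

B: Add a continuum solvent. What happens to the barrier?

A: Going from the gas phase to a conductor-like polarizable continuum model of acetonitrile at B3LYP-D3(BJ)/def2-SVP, in electronic energy, moves the barrier, counted from the reactant at its lowest located minimum, by 0.6 kcal/mol, which counts as about the same. Likewise, going from the gas phase to the SMD (solvation model based on density) continuum model of acetonitrile at B3LYP-D3(BJ)/def2-SVP, in electronic energy, moves the barrier, counted from the reactant at its lowest located minimum, by 0.7 kcal/mol, which counts as about the same.

B: And the other solvent?

A: Going from the gas phase to a conductor-like polarizable continuum model of toluene at B3LYP-D3(BJ)/def2-SVP, in electronic energy, moves the barrier, counted from the reactant at its lowest located minimum, by 0.3 kcal/mol, which counts as about the same. Likewise, going from the gas phase to the SMD (solvation model based on density) continuum model of toluene at B3LYP-D3(BJ)/def2-SVP, in electronic energy, moves the barrier, counted from the reactant at its lowest located minimum, by 0.2 kcal/mol, which counts as about the same.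

B: Where does the step lead?

A: The step has a reaction energy of -46.3 kcal/mol in electronic energy between the minima at the two ends of the path at B3LYP-D3(BJ)/def2-SVP in the gas phase. The step shows a reaction energy of -41.2 kcal/mol in electronic energy between the minima at the two ends of the path at ωB97M-V/def2-TZVP//B3LYP-D3(BJ)/def2-SVP in the gas phase.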